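Which groups sit on the reacting atoms, and which bonds change between them? The step as drawn is `C=[CH:8]C.C[C:5](=O)[O:6]O>>C=[C:8](C)[C:5](C)=O.O[OH:6]`. A carbon-carbon bond forms, a hydrogen-oxygen bond forms, a carbon-hydrogen bond breaks and a carbon-oxygen bond breaks: this pattern the step shares with the other members of its class, steps that start from two molecules, all from a public data set, all recomputed at one level. Of a structure only the changing bonds, and which of them have an atom in common, decide on membership; 10 non-hydrogen atoms is the largest member's size.

What does the alkene bring to the step? This molecule is propene, `C=[CH:8]C`. Its reacting carbon, C8, is the inner carbon of the double bond: it bears H8, a methyl group and the double bond to a methylene end.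

What does its partner bring? This molecule is peracetic acid, `C[C:5](=O)[O:6]O`. Its reacting carbon, C5, is a carbonyl carbon that bears a methyl group, the carbonyl oxygen and O6. O6 is the peroxy oxygen bonded to C5, and its other neighbour is the oxygen of a hydroxyl group.

Which bonds are lost and which are new? C8-H8 breaks and C5-O6 breaks; C5-C8 forms and O6-H8 forms. At the saddle point the reacting atoms C8, H8, O6 and C5 form a ring of four atoms.

What is new in the products? The new C5-C8 bond makes C5 the carbonyl carbon of a ketone, `C=[C:8](C)[C:5](C)=O`, and C8 now bears that acetyl group in the place of H8. The new O6-H8 bond gives hydrogen peroxide, `O[OH:6]`.

In this class two molecules meet at the saddle point; its barriers here are measured from the separated molecules, at B3LYP-D3(BJ)/def2-SVP, gas phase, on that level's own geometries and harmonic frequencies. The energy that vibrations keep at absolute zero, the zero-point energy, differs between starting point and saddle point: that difference is added to the electronic barrier. With zero-point energy the barrier of this step reads 63.9 kcal/mol, in electronic energy 66.9 kcal/mol: they differ by the correction, -3.0 kcal/mol. 71 steps counted for the class: a median correction of -3.0 kcal/mol, four in five between -4.0 kcal/mol and -2.1 kcal/mol; this step's correction lies inside that range. For a further step of the class: its electronic barrier less 3.0 kcal/mol, margin 1.0 kcal/mol: enough in at least four of five counted steps. Checked on this step itself: 63.9 kcal/mol from the rule, 63.9 kcal/mol from the calculation, a distance of 0.0 kcal/mol, inside the margin. This step's electronic barrier is better taken from ωB97M-V/def2-TZVP, which on the same geometries gives 74.4 kcal/mol.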